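Two reactions to keep side by side: the trimethylsiloxy member `C[Si](C)(C)O[C@@H:1]1[CH:3]=[CH:6][S:7]1>>C[Si](C)(C)O/[CH:1]=[CH:3]/[CH:6]=[S:7]` and the 4-fluorophenyl member `Fc1ccc([C@H:1]2[CH:3]=[CH:6][S:7]2)cc1>>Fc1ccc(/[CH:1]=[CH:3]/[CH:6]=[S:7])cc1`.

The two reactions shown share their class: either one, taken from left to right as drawn, is a four-electron ring opening of a 2H-thiete.

Same in both: the atoms whose bonds change, C1, C3, C6 and S7, and the way they are joined on each side. On the left-hand side of each reaction stands a four-membered ring with one sulfur atom in it. There, C1 carries one hydrogen and the varied group and is bonded to S7 and C3, C6-C3 is the double bond, and S7-C6 is a single bond. On the right-hand side stands an open chain, C1, C3, C6, S7 in a row, with the sulfur at its end. Gone from the left-hand side: S7-C1 breaks, and C6-C3 drops to a single bond. New on the right-hand side: C3-C1 rises to a double bond, and S7-C6 rises to a double bond. The one group changed is the substituent on C1: the trimethylsiloxy member has it bound through oxygen, the 4-fluorophenyl member through a carbon of the aryl ring. On each side the group sits directly on C1, an atom whose bonds change: in the ring C1 is bonded to S7, and in the chain C1 is the end opposite S7.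

Reactants and products keep the structures optimised at B3LYP-D3(BJ)/def2-SVP, at whichever level their energy is computed; lower means further towards the negative; at 1.0 kcal/mol or less apart, two reaction energies are too close to call; either member's reaction energy is a difference between the reactant and the product, each at its lowest located minimum: right-hand side less left-hand side; the reaction energies compared are electronic ones, for the gas phase. The trimethylsiloxy member's reaction energy at M06-2X/def2-TZVP amounts to -11.5 kcal/mol, the 4-fluorophenyl member's to -9.1 kcal/mol; the trimethylsiloxy member's reaction energy is the lower of the two, by 2.4 kcal/mol. The reaction energies at ωB97M-V/def2-TZVP are -10.1 kcal/mol (the trimethylsiloxy member) and -7.1 kcal/mol (the 4-fluorophenyl member): the trimethylsiloxy member is lower in reaction energy by 3.0 kcal/mol. On paper, the 4-fluorophenyl member's reaction forwards and the trimethylsiloxy member's backwards add up to an exchange, whose energy is the 4-fluorophenyl member's reaction energy less the trimethylsiloxy member's. Between M06-2X/def2-TZVP and ωB97M-V/def2-TZVP the shifts in reaction energy are +1.4 kcal/mol for the trimethylsiloxy member, +2.0 kcal/mol for the 4-fluorophenyl member; with its sign, the difference is +2.4 kcal/mol before and +3.0 kcal/mol after the change, 0.6 kcal/mol apart. Within the class (120 counted pairs from 97 reactions), the median sizes are 1.4 kcal/mol for the shift of a reaction energy and 0.4 kcal/mol for the change of a difference; in eight pairs out of ten the change stays at 0.7 kcal/mol or less; a lower member can be named at M06-2X/def2-TZVP in 87 pairs: at ωB97M-V/def2-TZVP the same member is lower in 84, the other in none, and the call is too close in 3; this pair was itself counted for the class. For a pair of the class that was not counted, carry the difference at M06-2X/def2-TZVP over unchanged; eight times out of ten the difference at ωB97M-V/def2-TZVP lies within 0.7 kcal/mol of that; the ranking is kept in 84 of 87 ranked pairs; one reaction energy alone shifts by 1.4 kcal/mol in the median, at least double the 0.4 kcal/mol of a difference; agreement between the two settings is counted; the accuracy of either level is a separate matter. The rule, applied to this pair, misses by 0.6 kcal/mol, within the 0.7 kcal/mol allowed; the ranking is the same both times: the trimethylsiloxy member lies lower at M06-2X/def2-TZVP and at ωB97M-V/def2-TZVP.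

How often such an estimate holds was counted on some computed cases of the class; for further cases it may hold less often.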